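In `[CH:9]#[N+:5][NH-:2].CC(C)N(C)[C:8]#[N:6]>>CC(C)N(C)[c:8]1[nH:2][n:5][cH:9][n:6]1` you have to make two bonds, C9-N6 and N2-C8, and you have to break none. As drawn, from left to right, this step is a 1,3-dipolar cycloaddition of a nitrile imine to a nitrile. What is the first molecule, then? You have `[CH:9]#[N+:5][NH-:2]`, a chain of three heavy atoms: C9 carries one hydrogen and a triple bond to N5, N5 carries the positive formal charge and a single bond to N2, and N2 carries one hydrogen and the negative formal charge. And its partner? You have `CC(C)N(C)[C:8]#[N:6]`, with a cyano group in which C8 is triply bonded to N6, while C8 is also attached to an amine nitrogen bearing a methyl group and an isopropyl group. What do you find on the product side? One neutral molecule, `CC(C)N(C)[c:8]1[n:6][cH:9][n:5][nH:2]1`, built on a five-membered ring of two carbons and three nitrogens. You can read that ring as C8, N2, N5, C9, N6 and back to C8. Triple on the left, C9-N5 and N6-C8 are ring bonds on the right, and the formal charges at N5 and N2 are gone. The geometries come from B3LYP-D3(BJ)/def2-SVP and stay the same at both levels; each reaction energy is taken between the separate, relaxed molecules of the two sides; all energies are electronic energies in the gas phase. This step's reaction energy is -80.4 kcal/mol at B3LYP/def2-SVP and -84.9 kcal/mol at B3LYP-D3(BJ)/def2-SVP; that is a shift of -4.5 kcal/mol. Within the class, over 63 counted steps, shifts run from -7.2 kcal/mol to -4.5 kcal/mol in eight cases of ten, with a median of -6.2 kcal/mol; this step is among those counted and lies at the upper end of that span. With a further step of this class in hand, the class's rule gives its reaction energy at B3LYP-D3(BJ)/def2-SVP as the one at B3LYP/def2-SVP less 6.2 kcal/mol, allowing 1.7 kcal/mol, that span's farthest reach from its median; the margin is on the shift between the two levels alone, not on how accurate either level is. On this step: -80.4 kcal/mol less 6.2 kcal/mol gives -86.6 kcal/mol, against -84.9 kcal/mol at B3LYP-D3(BJ)/def2-SVP, a gap of 1.7 kcal/mol, inside the margin.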